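Each of the two molecules on the left carries a methyl group right on a reacting atom, as the drawing of the step makes plain: `C[C:9]#[N+:1][O-:8].C/[N:2]=[CH:6]/CC(F)F>>C[C:9]1=[N:1][O:8][C@H:6](CC(F)F)[N:2]1C`. As drawn, from left to right, this step is a 1,3-dipolar cycloaddition of a nitrile oxide to an imine. In the nitrile oxide `C[C:9]#[N+:1][O-:8]`, the methyl group sits on C9, C9 is triple-bonded to N1, and N1, with a formal positive charge, carries O8, with a formal negative charge. In the imine `C/[N:2]=[CH:6]/CC(F)F`, the methyl group sits on N2, N2 is double-bonded to C6, and C6 bears one hydrogen and a methylene group that ends in a difluoromethyl group. The product `C[C:9]1=[N:1][O:8][C@H:6](CC(F)F)[N:2]1C` is a neutral five-membered ring of two carbons, two nitrogens and one oxygen. Two bonds are new on that side: C9-N2 forms and O8-C6 forms. No bond is gone outright, but C9-N1 is drawn there as a double bond, and N2-C6 drops to a single bond. The formal charges on N1 and O8 are gone. C6 is now a stereocentre, drawn as a single configuration, with bonds to O8, N2, its hydrogen and the methylene group. N2 has three bonds, to its methyl group, C9 and C6, and bears no hydrogen. Reaction energies are differences between the separate, relaxed molecules of the two sides; all energies are electronic energies in the gas phase; the geometries come from B3LYP-D3(BJ)/def2-SVP and stay the same at both levels. This step's reaction energy is -35.0 kcal/mol at B3LYP/def2-SVP and -43.1 kcal/mol at B3LYP-D3(BJ)/def2-SVP, a shift of -8.1 kcal/mol. For this class (74 counted steps), the same change of level shifts the reaction energy by -7.3 kcal/mol in the median, by -8.3 kcal/mol to -5.7 kcal/mol in eight of ten; among those counted, this step lies inside that span. On a further step of the class, the class's rule gives its reaction energy at B3LYP-D3(BJ)/def2-SVP as the one at B3LYP/def2-SVP less 7.3 kcal/mol, give or take 1.6 kcal/mol, as far as that span reaches from the median; it is the shift's spread that the margin measures: how near either level comes to the true value is another matter. For this step the rule yields -35.0 kcal/mol less 7.3 kcal/mol, that is -42.3 kcal/mol; at B3LYP-D3(BJ)/def2-SVP the calculation gives -43.1 kcal/mol; 0.8 kcal/mol apart, inside the margin.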